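Looking at the two structures on the board, the forecaster thought at once of a ring closure in which both new bonds would develop at one saddle point. Let us write down what is drawn before we follow that thought. The reaction is `C[N:6]=[N+:8]=[N-:7].COB(OC)[C:9]#[CH:4]>>COB(OC)[c:9]1[n:6](C)[n:8][n:7][cH:4]1`, and partner A is `C[N:6]=[N+:8]=[N-:7]`, which bears N6, N7 and N8, and partner B is `[CH:4]#[C:9]B(OC)OC`, which bears C4 and C9. N6 carries the methyl group and N7 is the other end of the chain of three nitrogens, with N8 between them. C9 carries the boron with its two methoxy groups, and C4 carries only a hydrogen. N6-C9 forms and N7-C4 forms, so a ring of five atoms closes in the product `COB(OC)c1cnnn1C`.

Now the reasoning from the structures alone. The forecaster reasoned that the empty orbital on boron would polarise the triple bond and that C4 should be its electrophilic end. It mistook N7 for the nucleophilic end of the nitrogen chain, which in an azide is the substituted nitrogen, here N6, and on that premise the contact between N7 and C4 was expected to be the shorter of the two at the saddle point. The contact between N6 and C9 should then stay longer, in the forecaster's view.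

For the height of the climb, the forecaster argued that the nitrogen chain would have to bend and that the triple bond would have to distort. It reasoned that the boron group should bring the filled orbital of one partner and the empty orbital of the other closer in energy, so the barrier was expected to come out somewhat below that of a plain alkyne. The forecaster thought this orientation, with boron next to the methylated nitrogen, would be the electronically poorer one, so the help was expected to be limited.

As for the position of the saddle point, the forecaster judged that the closing of the ring and the bending of the alkyne would be advanced enough to call the transition state central.

That is where the whiteboard argument stops, and we turn to the optimised structures. We start with geometry. At the methylated end of the nitrogen chain we find N6-C9 at 2.30 Å at the transition state, against N6-C9 at 1.37 Å at the product end of the path. For this distance, the blind forecast of 2.32 Å for N6-C9 at the transition state is 0.02 Å longer than the calculated value and counts as a hit. Then we go to the hydrogen-bearing carbon, where the saddle point has N7-C4 at 2.00 Å, and the finished ring has N7-C4 at 1.35 Å at the product end of the path. The blind forecast of 2.15 Å for N7-C4 at the transition state is 0.15 Å longer than the calculated value and counts as a hit. The motion across the saddle point belongs to a single imaginary frequency of 427i cm-1, and within it N7-C4 makes up 75% of the stretching of the two forming bonds in the imaginary mode.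

Next we ask about the orbitals that the argument leaned on. Between the frontier levels of the two molecules, the gap from the HOMO of partner A to the LUMO of partner B at B3LYP-D3(BJ)/def2-SVP, 6.6 eV, is smaller than the gap from the HOMO of partner B to the LUMO of partner A at B3LYP-D3(BJ)/def2-SVP, 6.9 eV. On the flow of charge we need a convention: the charges are IAO charges and the bond orders are of Wiberg's kind, in the IAO basis, at B3LYP-D3(BJ)/def2-SVP. With that settled, the calculation shows a net charge of 0.00 e on partner A at the transition state.

Now we need an energy, and again a convention comes with it: the level is ωB97X-D/def2-TZVP//B3LYP-D3(BJ)/def2-SVP in the gas phase and the energies are given in electronic energy, unless something else is named; a barrier is counted from the complex of the two partners. The product side of the path lies at a reaction energy in electronic energy between the minima at the two ends of the path at ωB97X-D/def2-TZVP//B3LYP-D3(BJ)/def2-SVP in the gas phase that comes to -67.7 kcal/mol. The climb itself comes out as a barrier in electronic energy above the complex of the two partners at ωB97X-D/def2-TZVP//B3LYP-D3(BJ)/def2-SVP in the gas phase that comes to 24.2 kcal/mol. Set against this number, the blind forecast of 17.0 kcal/mol for the barrier in electronic energy above the complex of the two partners at ωB97X-D/def2-TZVP//B3LYP-D3(BJ)/def2-SVP in the gas phase lies 7.2 kcal/mol under the calculated value.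

What remains is how far along the path the saddle point sits, and for that we look at bond orders. Among the bonds already present, we read an N8-N7 bond order of 2.04 at the transition state and a C9-C4 bond order of 2.47. For the new bonds, N6-C9 stands at 19% of its change in bond order, and N7-C4 stands at 29% of its change in bond order. Averaged over the pair, the two forming bonds have made 24% of their change in bond order on average. On the place of the transition state, the blind forecast that the transition state would be central does not hold: the saddle point is early.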